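`Br[C:5]([CH:6]=[CH2:2])=[CH2:9].O=C[C:1](Cl)=[CH2:7]`

Two new bonds have to be made: C2-C7 forms and C9-C1 forms. None of the existing bonds is cut outright. In the diene `Br[C:5]([CH:6]=[CH2:2])=[CH2:9]` the atoms C2, C6, C5 and C9 make up the chain, and bromine stands on C5. In the partner `O=C[C:1](Cl)=[CH2:7]` the atom C1 bears chlorine and the aldehyde group, and C7 is its methylene end.

What happens to the bonds that are already there? C2-C6 drops to a single bond, C5-C9 drops to a single bond, and C7-C1 drops to a single bond. C6-C5 rises to a double bond. The result is `O=C[C@:1]1(Cl)[CH2:9][C:5](Br)=[CH:6][CH2:2][CH2:7]1`, in which C1 is a stereocentre.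

What shape does the saddle point have? The reacting atoms form a ring of six atoms there, the diene is s-cis, and the approach is exo.

Where was this geometry found, and how are the energies counted? For everything below, the level is B3LYP-D3(BJ)/def2-SVP in the gas phase and the energies are given in electronic energy, unless something else is named; a barrier is counted from the separated molecules.

How high is the barrier at the geometry's own level? The optimised structures yield a barrier of 9.5 kcal/mol in electronic energy above the separated molecules at B3LYP-D3(BJ)/def2-SVP in the gas phase.

What do single points at the remaining levels say of the same step? The first of them returns a barrier of 12.9 kcal/mol in electronic energy above the separated molecules at B3LYP-D3(BJ)/def2-TZVP//B3LYP-D3(BJ)/def2-SVP in the gas phase. Next in the list stands a barrier of 10.2 kcal/mol in electronic energy above the separated molecules at PBE0-D3(BJ)/def2-TZVP//B3LYP-D3(BJ)/def2-SVP in the gas phase. Then comes a barrier of 13.3 kcal/mol in electronic energy above the separated molecules at M06-2X/6-31G(d)//B3LYP-D3(BJ)/def2-SVP in the gas phase. The closing entry is a barrier of 16.0 kcal/mol in electronic energy above the separated molecules at M06-2X/def2-TZVP//B3LYP-D3(BJ)/def2-SVP in the gas phase.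

How does the product side stand against the starting side? At the geometry's own level the calculation finds a reaction energy of -49.1 kcal/mol in electronic energy between the separate, relaxed molecules of the two sides at B3LYP-D3(BJ)/def2-SVP in the gas phase. The single points supply a reaction energy of -41.3 kcal/mol in electronic energy between the separate, relaxed molecules of the two sides at B3LYP-D3(BJ)/def2-TZVP//B3LYP-D3(BJ)/def2-SVP in the gas phase and a reaction energy of -52.5 kcal/mol in electronic energy between the separate, relaxed molecules of the two sides at PBE0-D3(BJ)/def2-TZVP//B3LYP-D3(BJ)/def2-SVP in the gas phase. For the other two levels they supply a reaction energy of -53.9 kcal/mol in electronic energy between the separate, relaxed molecules of the two sides at M06-2X/6-31G(d)//B3LYP-D3(BJ)/def2-SVP in the gas phase and a reaction energy of -47.6 kcal/mol in electronic energy between the separate, relaxed molecules of the two sides at M06-2X/def2-TZVP//B3LYP-D3(BJ)/def2-SVP in the gas phase.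

How does each barrier stand against that of the geometry's own level? In electronic energy in the gas phase, the change from B3LYP-D3(BJ)/def2-SVP to B3LYP-D3(BJ)/def2-TZVP//B3LYP-D3(BJ)/def2-SVP raises the barrier, counted from the separated molecules, by 3.4 kcal/mol. In electronic energy in the gas phase, the change from B3LYP-D3(BJ)/def2-SVP to PBE0-D3(BJ)/def2-TZVP//B3LYP-D3(BJ)/def2-SVP moves the barrier, counted from the separated molecules, by 0.6 kcal/mol, which counts as about the same. In electronic energy in the gas phase, the change from B3LYP-D3(BJ)/def2-SVP to M06-2X/6-31G(d)//B3LYP-D3(BJ)/def2-SVP raises the barrier, counted from the separated molecules, by 3.7 kcal/mol. In electronic energy in the gas phase, the change from B3LYP-D3(BJ)/def2-SVP to M06-2X/def2-TZVP//B3LYP-D3(BJ)/def2-SVP raises the barrier, counted from the separated molecules, by 6.4 kcal/mol.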